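Exam question: how high is the barrier of this step, and how far does the number differ from one level of theory to another?

In the drawn reaction, `Fc1ccccc1[C:7]([CH:4]=[C:8]=[O:6])=[O:3].C[C:10]#[C:9]C>>C[c:10]1[o:3][c:7](-c2ccccc2F)[cH:4][c:8](=[O:6])[c:9]1C`, the carbonyl carbon C7 carries a phenyl ring with a fluorine in the ortho position, and its neighbour C4 bears a hydrogen and is joined to the ketene carbon C8, which holds O6. The partner is an alkyne with a methyl group on each of C9 and C10. The step drawn here, read from left to right, is a [4+2] cycloaddition of an alpha-oxoketene with an alkyne to a 4H-pyran-4-one.

Two bonds form: O3-C10 and C8-C9. The ring of the product closes through O3, C7, C4, C8, C9 and C10, six atoms in all. C7-C4 gains double-bond character, while O3-C7 and C4-C8 each drop to a single bond. C10-C9, a triple bond in the alkyne, is a ring double bond in the product as drawn. The fluorophenyl group stays on C7, O6 stays on C8, and the methyl groups stay on C9 and C10.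

The saddle point and the minima on both sides were optimised at B3LYP-D3(BJ)/def2-SVP in gas phase, and every other level here is a single point on those geometries. What does each other level do to the barrier, and how high is the barrier at each?

For all that is said below, energies are given in electronic energy at B3LYP-D3(BJ)/def2-SVP in the gas phase, unless something else is named, and a barrier is counted from the complex of the two partners. Taking the dispersion term first, at B3LYP-D3(BJ)/def2-SVP, in electronic energy, the D3(BJ) dispersion term moves the barrier, counted from the complex of the two partners, by 0.0 kcal/mol, which counts as about the same. Two of the remaining levels use one functional with two basis sets. For the first of these, going from B3LYP-D3(BJ)/def2-SVP to M06-2X/6-31G(d)//B3LYP-D3(BJ)/def2-SVP, in electronic energy in the gas phase, raises the barrier, counted from the complex of the two partners, by 3.2 kcal/mol. For the second, going from B3LYP-D3(BJ)/def2-SVP to M06-2X/def2-TZVP//B3LYP-D3(BJ)/def2-SVP, in electronic energy in the gas phase, raises the barrier, counted from the complex of the two partners, by 5.3 kcal/mol. With a further functional on that same basis set, going from B3LYP-D3(BJ)/def2-SVP to PBE0-D3(BJ)/def2-TZVP//B3LYP-D3(BJ)/def2-SVP, in electronic energy in the gas phase, lowers the barrier, counted from the complex of the two partners, by 1.2 kcal/mol.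

Now the barriers themselves, in the same order. In the calculation, the series opens with a barrier in electronic energy above the complex of the two partners at B3LYP-D3(BJ)/def2-SVP in the gas phase that comes to 21.8 kcal/mol. Next stands a barrier in electronic energy above the complex of the two partners at B3LYP/def2-SVP//B3LYP-D3(BJ)/def2-SVP in the gas phase that comes to 21.8 kcal/mol. The pair of levels with the shared functional begins with a barrier in electronic energy above the complex of the two partners at M06-2X/6-31G(d)//B3LYP-D3(BJ)/def2-SVP in the gas phase that comes to 25.0 kcal/mol. Its second member has a barrier in electronic energy above the complex of the two partners at M06-2X/def2-TZVP//B3LYP-D3(BJ)/def2-SVP in the gas phase that comes to 27.1 kcal/mol. The series closes with a barrier in electronic energy above the complex of the two partners at PBE0-D3(BJ)/def2-TZVP//B3LYP-D3(BJ)/def2-SVP in the gas phase that comes to 20.6 kcal/mol.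

And the whole step, from the complex to the ring of the product? The level of the geometries gives a -52.7 kcal/mol reaction energy in electronic energy between the minima at the two ends of the path at B3LYP-D3(BJ)/def2-SVP in the gas phase. Beside it stands a -52.0 kcal/mol reaction energy in electronic energy between the minima at the two ends of the path at B3LYP/def2-SVP//B3LYP-D3(BJ)/def2-SVP in the gas phase. The pair with the shared functional carries a -55.1 kcal/mol reaction energy in electronic energy between the minima at the two ends of the path at M06-2X/6-31G(d)//B3LYP-D3(BJ)/def2-SVP in the gas phase and a -49.9 kcal/mol reaction energy in electronic energy between the minima at the two ends of the path at M06-2X/def2-TZVP//B3LYP-D3(BJ)/def2-SVP in the gas phase. The series ends with a -56.7 kcal/mol reaction energy in electronic energy between the minima at the two ends of the path at PBE0-D3(BJ)/def2-TZVP//B3LYP-D3(BJ)/def2-SVP in the gas phase.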